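We begin with the groups on the reacting atoms: `C[CH2:8][OH:9].C[C:5](Cc1ccco1)=[O:1]>>C[CH:8]=[O:9].C[C@@H:5](Cc1ccco1)[OH:1]`. On the left, C8 carries a methyl group, the oxygen O9 and the hydrogen H8, with H9 on O9. In the other molecule, C5 carries a methyl group, a methylene that leads to a furan ring, and the doubly bonded O1. The step drawn here, read from left to right, is an uncatalysed transfer of two hydrogens from an alcohol to a carbonyl group. Reading the two sides, we see that H8-C8 and O9-H9 break, and that H8-C5 and H9-O1 form. C8-O9 gains double-bond character, and C5-O1 drops to a single bond.

The forecaster pictured both hydrogens moving in one concerted event. The forecaster reasoned that no metal would be there to polarise the carbonyl group or to hold the partners together. It thought the hydrogen on C8 would have to leave a weakly activated carbon. It expected only limited compensation from the forming bond to C5 for the bond lost at C8. It thought the methyl group on C8 should stabilise the developing positive character there. The forecaster reasoned that the step would trade a ketone and a primary alcohol for an aldehyde and a secondary alcohol. It argued that adding hydrogen to an aldehyde should release more energy than adding it to a ketone because two alkyl groups would stabilise the ketone. It expected the furan-bearing substituent to stabilise the ketone slightly and nudge the balance further uphill.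

One convention comes first: here the level is ωB97M-V/def2-TZVP//B3LYP-D3(BJ)/def2-SVP in the gas phase, energies are told in electronic energy and a barrier is measured from the separated molecules, save where something else is named. For the saddle point the calculation gives a barrier of 28.8 kcal/mol at ωB97M-V/def2-TZVP//B3LYP-D3(BJ)/def2-SVP in the gas phase, in electronic energy, above the separated molecules. The blind forecast of 38.0 kcal/mol for the barrier in electronic energy above the separated molecules at ωB97M-V/def2-TZVP//B3LYP-D3(BJ)/def2-SVP in the gas phase proved 9.2 kcal/mol too high.

Where do we count from? The separated molecules are one starting point. The complex of the two partners is another, and from it the same saddle point shows a barrier of 36.0 kcal/mol at ωB97M-V/def2-TZVP//B3LYP-D3(BJ)/def2-SVP in the gas phase, in electronic energy, above the complex of the two partners. How far apart do the two zeros lie? Counted from the complex of the two partners the barrier in electronic energy at B3LYP-D3(BJ)/def2-SVP in the gas phase is 11.5 kcal/mol higher than counted from the separated molecules. One caution: in a basis of this size each partner borrows the other's basis functions once the two are close, which lowers the complex and the transition state by a few kcal/mol against the separated molecules (basis-set superposition).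

Next on the board is the level of theory. With the saddle point and the minima on both sides kept as optimised at B3LYP-D3(BJ)/def2-SVP, the barrier in electronic energy above the separated molecules in the gas phase comes to 19.8 kcal/mol at B3LYP-D3(BJ)/def2-SVP, 23.2 kcal/mol at B3LYP-D3(BJ)/6-31G(d), 27.9 kcal/mol at ωB97X-D/6-311+G(d,p) and 28.8 kcal/mol at ωB97M-V/def2-TZVP. We write the first shift beside that row: set against B3LYP-D3(BJ)/def2-SVP, B3LYP-D3(BJ)/6-31G(d)//B3LYP-D3(BJ)/def2-SVP raises the barrier, counted from the separated molecules, by 3.4 kcal/mol; both barriers are in electronic energy in the gas phase. The second shift goes next to it: set against B3LYP-D3(BJ)/def2-SVP, ωB97X-D/6-311+G(d,p)//B3LYP-D3(BJ)/def2-SVP raises the barrier, counted from the separated molecules, by 8.1 kcal/mol; both barriers are in electronic energy in the gas phase.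

Now we look at where the step leads. The step ends with a 1.4 kcal/mol reaction energy at ωB97M-V/def2-TZVP//B3LYP-D3(BJ)/def2-SVP in the gas phase, in electronic energy, between the separate, relaxed molecules of the two sides. The blind forecast of 4.0 kcal/mol for the reaction energy in electronic energy between the separate, relaxed molecules of the two sides at ωB97M-V/def2-TZVP//B3LYP-D3(BJ)/def2-SVP in the gas phase proved 2.6 kcal/mol too high. The path itself carries a 2.2 kcal/mol reaction energy at ωB97M-V/def2-TZVP//B3LYP-D3(BJ)/def2-SVP in the gas phase, in electronic energy, between the minima at the two ends of the path. The same two minima carry a 2.6 kcal/mol reaction energy at B3LYP-D3(BJ)/def2-SVP in the gas phase, in electronic energy, between the minima at the two ends of the path.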